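Begin with what is drawn: `CC(=O)O/[CH:2]=[CH:8]/[CH:6]=[CH:3]/C.O=C[CH:5]=[CH2:4]>>CC(=O)O[C@H:2]1[CH:8]=[CH:6][C@@H:3](C)[C@@H:5](C=O)[CH2:4]1`. C2 carries the ester oxygen, C3 a methyl group and C5 the aldehyde group, while C4 is a methylene end. C3-C5 and C2-C4 are new bonds. C6-C8 rises to a double bond; C3-C6, C8-C2 and C5-C4 each drop to a single bond. The product holds a ring of six atoms. The step drawn here, read from left to right, is a Diels-Alder reaction. The path in question is endo, with the aldehyde's carbonyl group s-cis to the reacting double bond beside it.

What can be foreseen from that alone? The forecaster reasoned that the ester oxygen would raise the highest occupied orbital of the diene. It reasoned that the aldehyde group would lower the lowest unoccupied orbital of the dienophile, and that the gap between them should narrow. The forecaster argued that joining C2 to C4 and C3 to C5 would put the largest coefficients together and lower the barrier further, but the premise is mistaken: the ester oxygen favours the larger coefficient on C3 and the aldehyde group favours it on C4, which would pair C3 with C4. The forecaster thought that trading two pi bonds for two sigma bonds should make the step exothermic.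

Before any number, the convention has to be fixed. The level is ωB97M-V/def2-TZVP//B3LYP-D3(BJ)/def2-SVP in the gas phase and the energies are given in electronic energy, unless something else is named; a barrier is counted from the separated molecules. How high, then, is the saddle point? The calculation arrives at a barrier in electronic energy above the separated molecules at ωB97M-V/def2-TZVP//B3LYP-D3(BJ)/def2-SVP in the gas phase that comes to 15.2 kcal/mol. The blind forecast of 17.5 kcal/mol for the barrier in electronic energy above the separated molecules at ωB97M-V/def2-TZVP//B3LYP-D3(BJ)/def2-SVP in the gas phase lies 2.3 kcal/mol over the calculated value.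

Is that bare figure the whole answer? Zero-point energy is the vibrational energy that a molecule keeps even at absolute zero. Its inclusion brings a barrier in electronic energy with zero-point energy above the separated molecules at ωB97M-V/def2-TZVP//B3LYP-D3(BJ)/def2-SVP in the gas phase that comes to 17.3 kcal/mol. Next comes a barrier in enthalpy above the separated molecules at ωB97M-V/def2-TZVP//B3LYP-D3(BJ)/def2-SVP in the gas phase that comes to 16.3 kcal/mol. The calculation then reaches a barrier in free energy (harmonic, 1 atm) above the separated molecules at ωB97M-V/def2-TZVP//B3LYP-D3(BJ)/def2-SVP in the gas phase that comes to 30.7 kcal/mol. The low modes give a barrier in free energy (low modes after Grimme, 1 atm) above the separated molecules at ωB97M-V/def2-TZVP//B3LYP-D3(BJ)/def2-SVP in the gas phase that comes to 31.2 kcal/mol. The standard state gives a barrier in free energy (harmonic, 1 M) above the separated molecules at ωB97M-V/def2-TZVP//B3LYP-D3(BJ)/def2-SVP in the gas phase that comes to 28.8 kcal/mol. Both changes at once bring a barrier in free energy (low modes after Grimme, 1 M) above the separated molecules at ωB97M-V/def2-TZVP//B3LYP-D3(BJ)/def2-SVP in the gas phase that comes to 29.3 kcal/mol.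

What do other levels make of the same geometries? On the geometries optimised at B3LYP-D3(BJ)/def2-SVP, the saddle point's and those of the minima on both sides, the barrier in electronic energy above the separated molecules in the gas phase comes to 8.5 kcal/mol at B3LYP-D3(BJ)/def2-SVP, 13.0 kcal/mol at B3LYP-D3(BJ)/def2-TZVP, 6.6 kcal/mol at PBE0-D3(BJ)/def2-SVP, 10.1 kcal/mol at PBE0-D3(BJ)/def2-TZVP and 15.2 kcal/mol at ωB97M-V/def2-TZVP. Set against the first of those values, going from B3LYP-D3(BJ)/def2-SVP to B3LYP-D3(BJ)/def2-TZVP//B3LYP-D3(BJ)/def2-SVP, in electronic energy in the gas phase, raises the barrier, counted from the separated molecules, by 4.5 kcal/mol. On the same comparison, going from B3LYP-D3(BJ)/def2-SVP to PBE0-D3(BJ)/def2-SVP//B3LYP-D3(BJ)/def2-SVP, in electronic energy in the gas phase, lowers the barrier, counted from the separated molecules, by 1.9 kcal/mol, and going from B3LYP-D3(BJ)/def2-SVP to PBE0-D3(BJ)/def2-TZVP//B3LYP-D3(BJ)/def2-SVP, in electronic energy in the gas phase, raises the barrier, counted from the separated molecules, by 1.6 kcal/mol.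

What of a surrounding medium? Going from the gas phase to a conductor-like polarizable continuum model of acetonitrile at B3LYP-D3(BJ)/def2-SVP, in electronic energy, moves the barrier, counted from the separated molecules, by 0.3 kcal/mol, which counts as about the same, and going from the gas phase to the SMD (solvation model based on density) continuum model of acetonitrile at B3LYP-D3(BJ)/def2-SVP, in electronic energy, moves the barrier, counted from the separated molecules, by 0.2 kcal/mol, which counts as about the same. Going from the gas phase to a conductor-like polarizable continuum model of toluene at B3LYP-D3(BJ)/def2-SVP, in electronic energy, moves the barrier, counted from the separated molecules, by 0.2 kcal/mol, which counts as about the same, and going from the gas phase to the SMD (solvation model based on density) continuum model of toluene at B3LYP-D3(BJ)/def2-SVP, in electronic energy, moves the barrier, counted from the separated molecules, by 0.5 kcal/mol, which counts as about the same.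

Where does the step lead? The calculation yields a reaction energy of -43.3 kcal/mol in electronic energy between the separate, relaxed molecules of the two sides at ωB97M-V/def2-TZVP//B3LYP-D3(BJ)/def2-SVP in the gas phase. The blind forecast of -40.0 kcal/mol for the reaction energy in electronic energy between the separate, relaxed molecules of the two sides at ωB97M-V/def2-TZVP//B3LYP-D3(BJ)/def2-SVP in the gas phase lies 3.3 kcal/mol over the calculated value. The path also carries a reaction energy of -38.0 kcal/mol in electronic energy between the minima at the two ends of the path at ωB97M-V/def2-TZVP//B3LYP-D3(BJ)/def2-SVP in the gas phase and a reaction energy of -32.4 kcal/mol in electronic energy between the minima at the two ends of the path at B3LYP-D3(BJ)/def2-SVP in the gas phase.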